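`CS[C:7](=[S:3])[O:9][C@@H:2]1C(=O)CCC[CH2:8]1`

Start with the ring in which the bonds change: at the saddle point the reacting atoms H8, C8, C2, O9, C7 and S3 form a ring of six atoms. Here is the whole step with its labels: `CS[C:7](=[S:3])[O:9][C@@H:2]1C(=O)CCC[CH2:8]1>>CS[C:7]([SH:3])=[O:9].O=C1CCC[CH:8]=[CH:2]1`. You begin with `CS[C:7](=[S:3])[O:9][C@H:2]1[CH2:8]CCCC1=O`, a cyclohexanone whose carbon C2 carries the oxygen O9. That oxygen is bonded to C7, and C7 holds the doubly bonded sulfur S3 as well as a methylthio group. The neighbour of C2 in the carbon ring is C8, and C8 bears H8.

What has to happen? H8-S3 forms. H8-C8 breaks. C2-O9 breaks. C8-C2 rises to a double bond, O9-C7 rises to a double bond, and C7-S3 drops to a single bond. Two molecules leave the scene: `CSC(=O)S` and the enone `O=C1C=CCCC1`.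

Now the open questions. How high is the barrier of this step? And how far does that number depend on the level at which you ask for it? Keep in mind how the work was done: the saddle point and the minima on both sides were optimised at B3LYP-D3(BJ)/def2-SVP, and every other level is a single point on those structures.

Before any energy, the convention: unless something else is named, an energy here is an electronic energy at B3LYP-D3(BJ)/def2-SVP in the gas phase, and a barrier is counted from the reactant at its lowest located minimum. At the geometry's own level the calculation finds a barrier in electronic energy above the reactant at its lowest located minimum at B3LYP-D3(BJ)/def2-SVP in the gas phase that comes to 37.7 kcal/mol. The step comes with a 9.7 kcal/mol reaction energy in electronic energy between the separate, relaxed molecules of the two sides at B3LYP-D3(BJ)/def2-SVP in the gas phase.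

What happens when you take the next level by name? There the result is a barrier in electronic energy above the reactant at its lowest located minimum at B3LYP/def2-SVP//B3LYP-D3(BJ)/def2-SVP in the gas phase that comes to 38.7 kcal/mol. Against the starting level, going from B3LYP-D3(BJ)/def2-SVP to B3LYP/def2-SVP//B3LYP-D3(BJ)/def2-SVP, in electronic energy in the gas phase, moves the barrier, counted from the reactant at its lowest located minimum, by 1.0 kcal/mol, which counts as about the same.

Turn now to a different name. For the same step you get a barrier in electronic energy above the reactant at its lowest located minimum at PBE0-D3(BJ)/def2-SVP//B3LYP-D3(BJ)/def2-SVP in the gas phase that comes to 40.8 kcal/mol. As a shift, going from B3LYP-D3(BJ)/def2-SVP to PBE0-D3(BJ)/def2-SVP//B3LYP-D3(BJ)/def2-SVP, in electronic energy in the gas phase, raises the barrier, counted from the reactant at its lowest located minimum, by 3.1 kcal/mol. And with the other basis set under that name? You now have a barrier in electronic energy above the reactant at its lowest located minimum at PBE0-D3(BJ)/def2-TZVP//B3LYP-D3(BJ)/def2-SVP in the gas phase that comes to 39.7 kcal/mol. Measured against the geometry's own level, going from B3LYP-D3(BJ)/def2-SVP to PBE0-D3(BJ)/def2-TZVP//B3LYP-D3(BJ)/def2-SVP, in electronic energy in the gas phase, raises the barrier, counted from the reactant at its lowest located minimum, by 2.0 kcal/mol.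

One level remains. It yields a barrier in electronic energy above the reactant at its lowest located minimum at M06-2X/6-31G(d)//B3LYP-D3(BJ)/def2-SVP in the gas phase that comes to 48.0 kcal/mol. Its reaction energy is a 15.8 kcal/mol reaction energy in electronic energy between the separate, relaxed molecules of the two sides at M06-2X/6-31G(d)//B3LYP-D3(BJ)/def2-SVP in the gas phase. For the shift, going from B3LYP-D3(BJ)/def2-SVP to M06-2X/6-31G(d)//B3LYP-D3(BJ)/def2-SVP, in electronic energy in the gas phase, raises the barrier, counted from the reactant at its lowest located minimum, by 10.3 kcal/mol. Outside that comparison, ωB97M-V/def2-TZVP, which benchmarks usually find more accurate, gives this step a barrier of 44.6 kcal/mol and a reaction energy of +8.1 kcal/mol on the same geometries.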